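Let us start with what the forecaster could see, and what it could not. It saw the drawn structures, the list of bonds that change, and the method to be used. It saw no energy, no length, no bond order. You are in the same position for the next minute, so look with me.

The reactant is `COC[C@H:1]1[CH:9]=[CH:7][CH2:5][S:4]1(=O)=O`. What do you read off it? A five-membered ring that holds the sulfur of a sulfone group, four carbons, and one double bond across from the sulfur. C1 carries a methoxymethyl group and C5 is a plain methylene. The products are the diene `[CH2:5]=[CH:7]/[CH:9]=[CH:1]\COC` and sulfur dioxide, `O=[S:4]=O`. Which bonds must go? C1-S4 breaks and C5-S4 breaks. In the drawing C1-C9 rises to a double bond, C7-C5 rises to a double bond, and C9-C7 drops to a single bond. Nothing new is attached anywhere; the ring simply lets its sulfur go.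

How did the forecaster reason from there? The forecaster pictured both carbon-sulfur bonds breaking in one step while the carbons rearrange into the diene. For the barrier, it reasoned that extrusions of this sort go on heating, and that the substituent on C1 should bring the barrier down a little relative to the bare ring. On the lengths, the forecaster argued that the methoxymethyl group should weaken the bond at C1 by stabilising radical or cationic character there. The substituted bond was expected to be the more stretched one at the saddle point, while the unsubstituted bond at C5 was expected to trail it. Both should be stretched beyond an ordinary single bond yet still short of separation. With the diene's new double bonds expected to be only partly developed, the forecaster judged that the saddle point would be neither early nor late.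

Now to the calculation, geometry before energy. Where do the two bonds start? The optimised reactant has C1-S4 measuring 1.86 Å at the reactant end of the path and C5-S4 measuring 1.84 Å. Take the substituted side at the saddle point: there you find C1-S4 measuring 2.33 Å at the transition state. The forecast of 2.60 Å for C1-S4 is 0.27 Å longer than the calculated value. And the methylene side? The same structure has C5-S4 measuring 2.37 Å. For this second distance, the forecast of 2.30 Å for C5-S4 is 0.07 Å shorter than the calculated value and counts as a hit. But the guess that the substituted bond would be the more stretched one does not hold: C5-S4 is stretched slightly more.

Lengths tell you where the atoms are; how much bonding is left is another question. A word on definitions before we go on: the charges are IAO charges and the bond orders are of Wiberg's kind, in the IAO basis, at B3LYP-D3(BJ)/def2-SVP. The sulfur is still tied to the carbon chain by a C1-S4 bond order of 0.33 at the transition state and a C5-S4 bond order of 0.32. What of the carbon skeleton? It shows a C1-C9 bond order of 1.35, a C7-C5 bond order of 1.40 and a C9-C7 bond order of 1.50. As for the sequence of events, along the path C5-S4 and C1-S4 change together.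

How high is the pass? You need the convention for the energy: what follows is electronic energy at ωB97M-V/def2-TZVP on geometries from B3LYP-D3(BJ)/def2-SVP in the gas phase wherever nothing else is named, with each barrier counted from the minimum at the reactant end of the path. The climb out of the ring comes out as a barrier of 37.0 kcal/mol in electronic energy above the minimum at the reactant end of the path at ωB97M-V/def2-TZVP//B3LYP-D3(BJ)/def2-SVP in the gas phase. The blind forecast of 35.0 kcal/mol for the barrier in electronic energy above the minimum at the reactant end of the path at ωB97M-V/def2-TZVP//B3LYP-D3(BJ)/def2-SVP in the gas phase lies 2.0 kcal/mol under the calculated value and counts as a hit.

One question remains: where on the way from ring to fragments does the saddle point lie? Counted in bond order, on average the two breaking bonds stand at 56% of their change in bond order at the transition state. Regarding its place on the path, the blind forecast that the transition state would be central holds: the saddle point is central.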